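What sits at the reacting atoms can be read straight off the drawing: `COC(=O)[C@@]1(SC)C[C@@H:5]2[CH:8]=[CH:6][C@H:4]1[C:7](=O)[O:2]2>>O=[C:7]=[O:2].COC(=O)[C@@]1(SC)C[CH:5]=[CH:8][CH:6]=[CH:4]1`. C4 carries one hydrogen and is bonded to a quaternary ring carbon. That carbon bears a methyl ester group and a methylthio group, so both groups stand one bond away from C4 and neither sits on a reacting atom itself. C5 also carries one hydrogen; it is bonded to a ring methylene and to the ring oxygen O2. C7 is the lactone carbonyl carbon, bonded to C4 and O2, with its own carbonyl oxygen. C6 and C8 carry one hydrogen each and are joined by the ring double bond.

The step drawn here, read from left to right, is a retro-Diels-Alder loss of carbon dioxide from the bicyclic adduct of a 2-pyrone and an alkene.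

The adduct has two bridgeheads, C4 and C5, linked by three bridges of two atoms each. One bridge is the alkene pair C6 and C8, one is the lactone pair C7 and O2, and one is the quaternary carbon with the methylene. Any two bridges and the bridgeheads make up a six-membered ring.

Two bonds break: C4-C7 and C5-O2. Both belong to the lactone bridge, and cutting them releases that bridge whole. C7, O2 and the carbonyl oxygen leave as carbon dioxide, and O2-C7 rises to a double bond. In the ring that remains, C4-C6 rises to a double bond, C8-C5 rises to a double bond, and C6-C8 drops to a single bond. No new bond joins atoms that were apart.

The other product is a six-membered carbon ring holding a conjugated diene, running through C4, C6, C8 and C5. C4 and C5 are stereocentres in the adduct and alkene carbons in the diene. At one end of the diene, C4 is still bonded to the quaternary carbon, which keeps the methyl ester group, the methylthio group and the methylene. At the other end, C5 is still bonded to that methylene, which now stands between C5 and the quaternary carbon as the one ring position carrying two hydrogens.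

Counted from the minimum at the reactant end of the path, the energies are electronic, at B3LYP-D3(BJ)/def2-SVP in the gas phase; how far a bond has come is measured by the share made of its change in Wiberg bond order from end to end of the path. The barrier comes to 29.2 kcal/mol, the reaction energy to -14.2 kcal/mol. At the saddle point C4-C7 measures 1.78 Å (bond order 0.61) and C5-O2 measures 2.15 Å (bond order 0.29). At the saddle point the two breaking bonds have come 52% of their way on the mean; its class, 246 steps computed alike, has a median of 54%, with eight of ten from 53% to 55%: this step lies at the lower edge of that span, within a point of its end. These steps split at their median reaction energy, -9.5 kcal/mol: the more downhill half has its saddle points at a median of 54%, the other half at 54%: within a point of each other: in this class the two halves do not part; this step is of the more downhill half. Three classes, computed alike and ordered by their median reaction energies, each with that median and, behind it, the median of how far the bonds have come at its saddle points: a 1,5-electrocyclisation of an N-vinyl nitrile imine, 108 steps: -39.9 kcal/mol, 26%; this step's class, 246 steps: -9.5 kcal/mol, 54%; a retro-hetero-Diels-Alder loss of sulfur dioxide from a sultine to a diene, 276 steps: +7.3 kcal/mol, 55%. Of every 100 steps of this step's class 0 have the bond in C4-C7's place further along at the saddle point, 100 the one in C5-O2's place, and in 0 the two are level or no call can be made; in this step C5-O2 is the further along. Eight of ten or more of the steps of this step's class keep within one point of its median; allow for as much on a next step of the class. With the geometries unchanged, a better level, ωB97M-V/def2-TZVP, gives this step a barrier of 36.3 kcal/mol and a reaction energy of -10.1 kcal/mol. At ωB97M-V/def2-TZVP the median reaction energy for the 1,5-electrocyclisation of an N-vinyl nitrile imine would be about -51 kcal/mol in place of -39.9 kcal/mol.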